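`COC(=O)C[C:7]#[N+:3][S-:5].C/[CH:8]=[CH:2]/C=O>>COC(=O)C[C:7]1=[N:3][S:5][C@@H:8](C)[C@@H:2]1C=O`

`COC(=O)C[C:7]#[N+:3][S-:5].CO/[CH:2]=[CH:8]/C>>COC(=O)C[C:7]1=[N:3][S:5][C@@H:8](C)[C@@H:2]1OC`

The two reactions drawn here belong to one class: read from left to right, each is a 1,3-dipolar cycloaddition of a nitrile sulfide to an alkene.

Both the formyl member and the methoxy member start from one and the same nitrile sulfide, in which C7 is triple-bonded to N3, N3 carries a formal positive charge and the terminal S5 carries a formal negative charge. C7 also bears a methylene carbon that links it to a methyl ester group, and this side chain takes no part in the bonding changes. The second partner in each reaction is an alkene with a trans double bond C2-C8, and C8 bears a methyl group in both members. In both reactions C7-C2 forms and S5-C8 forms. The C2-C8 double bond drops to a single bond, and C7-N3, a triple bond in the nitrile sulfide, is drawn as a double bond in the product. No bond is drawn as breaking, so all atoms of both partners remain in the product. The one group that is changed sits on C2, an atom that takes up a new bond: the formyl member carries a formyl group there, and the methoxy member carries a methoxy group, attached through its oxygen. Each product is a five-membered ring that contains one nitrogen and one sulfur atom. The ring closes through C7, N3, S5, C8 and C2, and the ester side chain, the methyl group and the changed group remain on their carbons outside it.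

Two barriers that lie 1.0 kcal/mol or less apart count as too close to call; all barriers here are electronic energies in the gas phase; one set of geometries, from B3LYP-D3(BJ)/def2-SVP, serves both levels; either member's barrier starts from the separated molecules.

For the formyl member the barrier at M06-2X/def2-TZVP is 4.5 kcal/mol, for the methoxy member it is 12.8 kcal/mol; the formyl member's is the lower by 8.3 kcal/mol.

At ωB97M-V/def2-TZVP one finds a barrier of 3.2 kcal/mol for the formyl member and of 11.1 kcal/mol for the methoxy member; the formyl member's is the lower by 7.9 kcal/mol.

Going from M06-2X/def2-TZVP to ωB97M-V/def2-TZVP, the barrier of the formyl member moves by -1.3 kcal/mol, that of the methoxy member by -1.7 kcal/mol; the methoxy member's barrier less the formyl member's makes a gap of +8.3 kcal/mol before the change and of +7.9 kcal/mol after, a move of 0.4 kcal/mol.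

Over 1,039 counted pairs, made of 586 reactions of this class, the sizes of the moves have these medians: 1.3 kcal/mol for a barrier, 0.3 kcal/mol for a gap; for eight of ten gaps the move is 0.5 kcal/mol or less; among the 696 pairs with a called gap at M06-2X/def2-TZVP the order is the same at ωB97M-V/def2-TZVP for 641, the other way round for none and too close to call for 55; the count holds this pair too.

With a further pair of the class in view, the gap at ωB97M-V/def2-TZVP is usually found within 0.5 kcal/mol of the gap at M06-2X/def2-TZVP; a single barrier is another matter: its median move, 1.3 kcal/mol, is at least twice the gap's, 0.3 kcal/mol; the 0.5 kcal/mol comes from the spread of the gaps' moves and holds nothing of the error of either level.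

For this pair the gap's move is 0.4 kcal/mol: within the 0.5 kcal/mol of eight in ten; the formyl member has the lower barrier at M06-2X/def2-TZVP and at ωB97M-V/def2-TZVP alike: the order holds.

How often such an estimate holds was counted on some computed cases of the class; for further cases it may hold less often.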